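Take a trimethylsilyl group on one oxygen, a carbonyl oxygen at the other end of a three-carbon chain, and a five-membered ring with two oxygens right beside that carbonyl: all of this stands in the reaction in front of you, `C[Si:7](C)(C)[O:4]/[CH:1]=[CH:6]\[C:3](C1OCCO1)=[O:5]>>C[Si:7](C)(C)[O:5]/[C:3](C1OCCO1)=[CH:6]\[CH:1]=[O:4]`.

As drawn, from left to right, this step is a 1,5-shift of a silyl group between the two oxygens of a silyl enol ether of a 1,3-dicarbonyl compound.

What is the reactant, atom by atom? Si7 bears three methyl groups and is bonded to O4. O4 sits on C1, which carries one hydrogen and is joined by a double bond to C6, which also carries one hydrogen. As drawn, O4 and C3 stand on the same side of that double bond. C6 is bonded to C3, the carbonyl carbon, and C3 has a double bond to O5 and a single bond to the ring. That ring is made of three carbons and two oxygens, and it is attached through the carbon between its two oxygens.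

Which bonds change? O5-Si7 forms and O4-Si7 breaks. C1-O4 rises to a double bond, and O5-C3 drops to a single bond. Along the chain, C3-C6 rises to a double bond and C6-C1 drops to a single bond. The ring on C3 and the three methyl groups on Si7 take no part in these changes.

What is new in the product? C1 now bears a hydrogen and a double bond to O4, which makes it an aldehyde carbon. C3 now bears the silylated O5, the ring and a double bond to C6. As drawn, O5 and C1 stand on the same side of that new double bond.

Counted from the reactant at its lowest located minimum: electronic energies, gas phase, geometries from B3LYP-D3(BJ)/def2-SVP throughout.

+0.5 kcal/mol: by so much this step's barrier moves from B3LYP/def2-SVP, 11.4 kcal/mol, to B3LYP-D3(BJ)/def2-SVP, 11.9 kcal/mol.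

Over 96 steps of the class, computed alike, that change has a median of -0.3 kcal/mol; its middle eight tenths run from -0.8 kcal/mol to +0.4 kcal/mol: this step lies over the upper end of that span.

Between B3LYP/def2-SVP and B3LYP-D3(BJ)/def2-SVP the class's median move is small, -0.3 kcal/mol: on a next step of this class computed alike it is the allowance that counts: 0.7 kcal/mol around the barrier at B3LYP/def2-SVP with the median added, as in eight of ten or more of these steps.

This step's own sum, 11.1 kcal/mol, misses its barrier at B3LYP-D3(BJ)/def2-SVP by 0.8 kcal/mol: more than the allowance; taken as it is, the barrier at B3LYP/def2-SVP misses that at B3LYP-D3(BJ)/def2-SVP by 0.5 kcal/mol; this step is itself among the 96 steps counted.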